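Start with what the drawing alone can settle. The reactant `COC(OC)[C:2]1=[C:8](C)[CH2:4][S:3](=O)(=O)[CH2:6]1` is a five-membered ring. S3 carries two oxygens and is bonded to the methylene carbons C4 and C6. The remaining ring atoms, C2 and C8, are joined by the ring's double bond. C4 is bonded to C8, and C6 is bonded to C2. C8 bears a methyl group, and C2 bears an acetal group, a carbon with two methoxy groups on it. Each methylene carbon next to sulfur therefore has a substituted alkene carbon as its other ring neighbour.

Which bonds have to change? Two bonds break, C4-S3 and C6-S3. C4-C8 rises to a double bond and so does C2-C6, while C8-C2 drops to a single bond. What leaves the ring is the sulfur with both of its oxygens, `O=S=O`, and what remains is the diene `C=C(C)C(=C)C(OC)OC`.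

What would one expect from these structures alone? The forecaster reasoned that the electrons would shift in a single cyclic array. The forecaster concluded that the path should run in one stage, with one transition state and no intermediate. The forecaster argued that both carbon-sulfur bonds would have to loosen at once, with only partial repayment from the developing diene. The methyl and acetal groups on the double bond were expected to bring the barrier somewhat below that of the unsubstituted ring. The products were expected to lie slightly above the reactant in energy, and the forecaster inferred that the transition state should be central. The forecaster thought the methyl group would push electron density into C8 and make C4-S3 readier to lengthen. The acetal group was thought to withdraw mildly and to restrain C6-S3. C4-S3 should then lead by a small margin.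

A sceptic wants the terms fixed before accepting any figure. Here, barriers are counted from the minimum at the reactant end of the path; unless something else is named they are given in electronic energy, in the gas phase, at B3LYP-D3(BJ)/def2-SVP. For the bonds, bond orders are Wiberg bond orders in the IAO basis.

Now the molecule itself. Look at the pair of bonds to sulfur on the way up the path: 24% into the stretch of the path in which the bonds change, the electronic energy at B3LYP-D3(BJ)/def2-SVP in the gas phase stands at 13.7 kcal/mol above the minimum at the reactant end of the path; C4-S3 is 1.93 Å long (bond order 0.66), C6-S3 is 2.15 Å long (0.54).

Where does the top of the climb stand? The transition state lies at 49% of the stretch of the path in which the bonds change. Read the same pair of bonds again at the next point: 50% into the stretch of the path in which the bonds change, the electronic energy at B3LYP-D3(BJ)/def2-SVP in the gas phase stands at 19.5 kcal/mol above the minimum at the reactant end of the path; C4-S3 is 2.15 Å long (bond order 0.45), C6-S3 is 2.46 Å long (0.28).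

How high is that top? The calculation puts the climb at a 19.6 kcal/mol barrier in electronic energy above the minimum at the reactant end of the path at B3LYP-D3(BJ)/def2-SVP in the gas phase. Beside it stands a 34.1 kcal/mol barrier in electronic energy above the minimum at the reactant end of the path at ωB97M-V/def2-TZVP//B3LYP-D3(BJ)/def2-SVP in the gas phase. The blind forecast of 33.0 kcal/mol for the barrier in electronic energy above the minimum at the reactant end of the path at B3LYP-D3(BJ)/def2-SVP in the gas phase lies 13.4 kcal/mol over the calculated value. As to the place of the saddle point, the blind forecast that the transition state would be central holds: judged by how far the bond changes have come, the transition state is central.

How many stages does the path have? The forecast that the path would run in one stage holds: along the path the bonds change in one stage.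

One question remains: do the two bonds to sulfur change one after the other? C6-S3 reaches half of its change at 40% of the stretch of the path in which the bonds change, and C4-S3 reaches half of its change at 54% of that stretch. At the transition state, C6-S3 is further along than C4-S3. On the sequence, the blind forecast that C4-S3 would change before C6-S3 along the path has the numbers leaning against it: they put C6-S3 ahead, though not by enough on every measure for a firm call.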